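`C1CC1[NH2+:7][BH3-:9].C[N:1]=[CH2:4]`

Which bonds do you have to make and break among N1, C4, H7, H9, N7 and B9? Read them off the drawing: `C1CC1[NH2+:7][BH3-:9].C[N:1]=[CH2:4]>>C1CC1[NH:7][BH2:9].C[NH:1][CH3:4]`. The step drawn here, read from left to right, is a transfer of two hydrogens from an amine borane to an imine. What stands on the left? The molecule `[BH3-:9][NH2+:7]C1CC1` is a cyclopropylamine with a borane on its nitrogen, drawn with a formal plus charge on N7 and a formal minus charge on B9. Its partner `[CH2:4]=[N:1]C` is an imine, with a methyl group on N1 and a double bond from N1 to the methylene end C4. Now the bonds: H7 is one of two hydrogens on N7, and H7-N7 breaks while H7-N1 forms. H9 is one of three hydrogens on B9, and B9-H9 breaks while H9-C4 forms. C4-N1 drops to a single bond. What stands on the right? The molecule `[BH2:9][NH:7]C1CC1` is an aminoborane, drawn with no formal charge on N7 or B9. The molecule `C[NH:1][CH3:4]` is dimethylamine, in which C4 is now a methyl group and N1 carries the former H7. A reaction energy here is the product side's energy less the reactant side's, taken between the separate, relaxed molecules of the two sides; energies, geometries and harmonic frequencies alike come from B3LYP-D3(BJ)/def2-SVP, gas phase; the class is one in which two molecules become two others; 298.15 K, every species an ideal gas at 1 atm. This step has an electronic reaction energy of -30.3 kcal/mol; in free energy it stands at -28.7 kcal/mol: a correction of +1.6 kcal/mol. By itself the entropy term is +0.1 kcal/mol: no molecule is gained or lost, so little free motion is traded for vibration or back; the remaining +1.5 kcal/mol of the correction comes from zero-point energy and thermal enthalpy. Leaving the class aside and counting all 2,071 computed steps in which two molecules become two others, none larger than 23 non-hydrogen atoms, the corrections have their median at +1.9 kcal/mol; +0.1 kcal/mol to +3.7 kcal/mol holds four in five; where no class is known, add 1.9 kcal/mol to the electronic reaction energy and keep a margin of 1.8 kcal/mol. A step run backwards has the opposite correction, though, so that estimate holds only for steps like those counted. In this class by itself 127 steps are counted: a median correction of +1.8 kcal/mol, with four in five from +1.1 kcal/mol to +2.8 kcal/mol; this step's own correction lies inside that range. With the class known, add 1.8 kcal/mol to a further step's electronic reaction energy to get the one in free energy, with a margin of 1.0 kcal/mol, that range's farthest reach from its median; the two margins come from how far the corrections scatter; the error of the level itself is in neither. Here the rule by the count of molecules yields -28.4 kcal/mol and the calculation -28.7 kcal/mol: a gap of 0.3 kcal/mol, inside that rule's margin of 1.8 kcal/mol. The class's rule yields -30.3 kcal/mol plus 1.8 kcal/mol, that is -28.5 kcal/mol, and leaves 0.2 kcal/mol to the computed -28.7 kcal/mol: inside the class's margin of 1.0 kcal/mol; the nearer estimate is the class's.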